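`COC(=O)C[C:2](=[O:6])/[CH:9]=[C:4](/C)[O:8][C:7](C)=O`

Both molecules carry an acetyl group, with its carbonyl carbon C7 on the oxygen O8. O8 sits on C4, which also bears a methyl group, and C4 is joined through C9 to the ketone carbon C2, which holds O6. In the step O6-C7 forms and O8-C7 breaks, and the acetyl group ends up on O6. Along the chain C2-C9 and C4-O8 rise to double bonds, while O6-C2 and C9-C4 drop to single bonds. The one thing changed is the group on C2, a reacting atom: `COC(=O)C[C:2](=[O:6])/[CH:9]=[C:4](/C)[O:8][C:7](C)=O` has a (methoxycarbonyl)methyl group there, and `C[C:7](=O)[O:8]/[C:4](C)=[CH:9]\[C:2](=[O:6])c1ccoc1` has a 3-furyl ring. That group stands on the carbon that bears O6, the oxygen taking up the acetyl group.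

The forecaster reasoned that the group on C2 would matter through how well it supports positive charge at C2 and O6. It expected the 3-furyl ring to donate into the carbonyl and to ease the approach of O6 to C7. The (methoxycarbonyl)methyl group was expected to offer no such conjugation and to deplete O6 slightly. The forecaster also reasoned that the ring should stabilise the reactant ketone and cancel part of its benefit. The forecaster concluded that the 3-furyl member would have the lower barrier and that the cancellation would trim the gap without closing it.

What follows is electronic energy at ωB97M-V/def2-TZVP on geometries from B3LYP-D3(BJ)/def2-SVP in the gas phase wherever nothing else is named, with each barrier counted from the reactant at its lowest located minimum. The blind forecast that the 3-furyl member would have the lower barrier holds: the barrier in electronic energy above the reactant at its lowest located minimum at ωB97M-V/def2-TZVP//B3LYP-D3(BJ)/def2-SVP in the gas phase for the (methoxycarbonyl)methyl member, 16.9 kcal/mol, is higher than that for the 3-furyl member, 14.1 kcal/mol. The barrier in electronic energy above the reactant at its lowest located minimum at ωB97M-V/def2-TZVP//B3LYP-D3(BJ)/def2-SVP in the gas phase of the (methoxycarbonyl)methyl member lies 2.8 kcal/mol above that of the 3-furyl member. As to the size of that gap, the blind forecast of 2.5 kcal/mol for the gap by which the 3-furyl member would lie below the other, both barriers taken in electronic energy above the reactant at its lowest located minimum at ωB97M-V/def2-TZVP//B3LYP-D3(BJ)/def2-SVP in the gas phase, came out 0.3 kcal/mol too small, which counts as a hit.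

Now to the transition states, starting at the oxygen next to the changed group. Charges are IAO charges and bond orders are Wiberg bond orders in the IAO basis, at B3LYP-D3(BJ)/def2-SVP. The two members are about the same in the O6-C7 distance, the charge on O6, the charge on O8 and the charge on C7, all at the transition state. O8-C7 is the bond that breaks, and it comes next, beside O6-C7 in each structure. The (methoxycarbonyl)methyl member shows O6-C7 at 1.74 Å and O8-C7 at 1.77 Å at the transition state of the (methoxycarbonyl)methyl member. In the other member, O6-C7 at the transition state of the 3-furyl member, 1.74 Å, and O8-C7, 1.74 Å, are about the same. Along the path, the transition state is central in both members.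

The step ends at the product with the acetyl group on O6, and the reaction energy in electronic energy between the separate, relaxed molecules of the two sides at ωB97M-V/def2-TZVP//B3LYP-D3(BJ)/def2-SVP in the gas phase for the 3-furyl member, 0.4 kcal/mol, is lower than that for the (methoxycarbonyl)methyl member, 1.7 kcal/mol. The energies from the geometry step itself give a second pair of barriers: the barrier in electronic energy above the reactant at its lowest located minimum at B3LYP-D3(BJ)/def2-SVP in the gas phase for the 3-furyl member, 12.1 kcal/mol, is lower than that for the (methoxycarbonyl)methyl member, 16.2 kcal/mol.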